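`Cc1ccc([CH2:3]/[CH:2]=[CH:8]\[CH:9]=[CH2:4])cc1`

To the forecaster, the first thing to look at in this pair of structures was the hydrogen H3 on C3. The pair, with labels on the reacting atoms, is `Cc1ccc([CH2:3]/[CH:2]=[CH:8]\[CH:9]=[CH2:4])cc1>>Cc1ccc(/[CH:3]=[CH:2]/[CH:8]=[CH:9]\[CH3:4])cc1`. On the left, C3 carries H3, a para-tolyl ring and the chain C2, C8, C9, C4, which ends in a methylene group at C4. In that chain C2-C8 and C9-C4 are drawn double, and C8-C9 is drawn single between them. On the right, C3 is doubly bonded to C2, C8 is doubly bonded to C9, and C4 is a methyl end that holds the former H3. The ring and its own methyl group are the same on both sides.

As drawn, from left to right, this step is a [1,5]-sigmatropic hydrogen shift.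

Bond by bond, H3-C4 forms and H3-C3 breaks. C3-C2 rises to a double bond, C8-C9 rises to a double bond, C2-C8 drops to a single bond and C9-C4 drops to a single bond.

The forecaster pictured a single concerted migration of H3 from C3 to C4, with the double bonds sliding along the chain. It reasoned that the migrating hydrogen was benzylic and that the para-tolyl group on C3 should weaken the breaking bond. The forecaster thought that partial radical or anionic character at C3 would spread into the ring. The forecaster reasoned that the new double bond at C3 would be conjugated with the ring, whereas the reactant would have a skipped arrangement without that conjugation. The product was therefore expected to be the more stable side. The forecaster argued that the hydrogen had to bridge two carbons that lay apart in the open chain, and that this bridging would cost energy. It expected the ring to lower that cost somewhat compared with the same chain bearing no ring. On that reasoning a single figure for the electronic barrier was guessed.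

For the geometry the forecaster assumed that the hydrogen would sit nearly symmetrically between C3 and C4. Both distances to it should be stretched. The forecaster reasoned that the product was the more stable side and the benzylic bond the weaker one, and that H3-C3 should therefore be a little shorter than H3-C4. The asymmetry should stay small, so the transition state was expected to be central.

The first question is the energy of the step. Barriers are counted from the reactant at its lowest located minimum; unless something else is named they are given in electronic energy, in the gas phase, at ωB97M-V/def2-TZVP//B3LYP-D3(BJ)/def2-SVP. For the step as a whole the calculation gives a reaction energy of -4.8 kcal/mol in electronic energy between the separate, relaxed molecules of the two sides at ωB97M-V/def2-TZVP//B3LYP-D3(BJ)/def2-SVP in the gas phase. The path to the transition state has a barrier in electronic energy above the reactant at its lowest located minimum at ωB97M-V/def2-TZVP//B3LYP-D3(BJ)/def2-SVP in the gas phase that comes to 35.3 kcal/mol. The blind forecast of 33.0 kcal/mol for the barrier in electronic energy above the reactant at its lowest located minimum at ωB97M-V/def2-TZVP//B3LYP-D3(BJ)/def2-SVP in the gas phase was 2.3 kcal/mol too low.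

Next is the geometry of the saddle point, beginning on the carbon that gives up its hydrogen. The path opens with an H3-C3 distance of 1.10 Å at the reactant end of the path, and the saddle point has an H3-C3 distance of 1.42 Å at the transition state. The forecast of 1.39 Å for H3-C3 was 0.03 Å too short, which counts as a hit. On the receiving carbon, the path ends with an H3-C4 distance of 1.10 Å at the product end of the path, and the optimised saddle point has an H3-C4 distance of 1.46 Å at the transition state. The forecast of 1.46 Å for H3-C4 was exactly right, which counts as a hit. Side by side, H3-C4 at the transition state, 1.46 Å, is longer than H3-C3, 1.42 Å.

A second measure of the same bonds is available. By bond order is meant the Wiberg bond order in the IAO basis, by charge the IAO charge, at B3LYP-D3(BJ)/def2-SVP. The migrating hydrogen is held by H3-C3 with a bond order of 0.47 at the transition state and H3-C4 with a bond order of 0.44. The carbon framework carries C3-C2 with a bond order of 1.30 and C8-C9 with a bond order of 1.42. Beside these stand C2-C8 with a bond order of 1.50 and C9-C4 with a bond order of 1.41.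

The course of the path can now be described. The path has a single stage. Along the path H3-C3 and H3-C4 change together. In terms of progress, H3-C3 has covered 50% of the way to its product bond order at the transition state, and H3-C4 has covered 46% of the way to its product bond order. On average the two forming and breaking bonds stand at 48% of their change in bond order. As to the look of the saddle point, the blind forecast that the transition state would be central holds: this is a central transition state.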